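How high is the barrier in this molecule? We put the drawing on the board: `[O:6]=[C:7]([N:1]([CH3:3])[CH2:2][C@@H](O)COc1ccc(cc1)OC)[c:5]1ccc(c[cH:4]1)Cl`. We read C7 bearing O6 and a benzene ring at C5, with chlorine opposite C5 on that ring. N1 carries the methyl carbon C3 and the chain carbon C2, which leads to a hydroxyl-bearing carbon and then through an ether oxygen to a second benzene ring with a methoxy group opposite. The moving part is C7-N1. The step is a turn around the carbon-nitrogen bond of a tertiary amide. We keep both nitrogen substituents and the ring in view as we work. The coordinates and energies were taken from OrbMol v2 (a neural network potential).

The forecaster began with the axis, reading C7-N1 as a partial double bond in which the nitrogen lone pair fed the carbonyl, and took the barrier to measure mostly the loss of that donation as the lone pair turned perpendicular to the carbonyl pi system. With nothing around the molecule to stabilise its polar ground state, the forecaster started from the usual gas-phase level for tertiary amides. That level was then trimmed for the aryl ring, already held out of the carbonyl plane by crowding, since twisting relieved the crowded ground state. The para chlorine withdrew only slightly and was judged to add very little. With C3 on the oxygen side at the start, the hydroxyl-bearing chain sat beside the ring and gained little from an internal hydrogen bond, while at the saddle the pyramidalised nitrogen exposed its lone pair to that hydroxyl, which trimmed the barrier further. For the axis, the forecaster pictured a stretch toward a single bond between a trigonal carbon and a pyramidal nitrogen.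

Gas-phase electronic energy is meant, counted from the starting minimum, if nothing else is said. We write a climb of 14.4 kcal/mol in electronic energy to the saddle point on the board, beside a free energy barrier of 14.5 kcal/mol at 298 K (Grimme's treatment of low modes). The path was traced from a single initial conformer. For the barrier in electronic energy the forecast was 13.5 kcal/mol, 0.9 kcal/mol too low. The potential was built to copy ωB97M-V in def2-TZVPD. End minus start is 0.8 kcal/mol in electronic energy, too little to call one the lower. In free energy at 298 K, end minus start is 0.5 kcal/mol.

Now we follow the atoms. C3 and C2 trade places: C3 is on the side of O6 in the form it leaves, C2 in the form it reaches. The torsion angle O6-C7-N1-C2 passes from about 160° in the form it leaves to 65° at the saddle and to about 5° in the form it reaches. The dihedral angle O6-C7-N1-C3 goes from about -5° through -71° at the saddle to about -165°. At the transition state both groups on N1 lean toward O6, one on each face of the carbonyl plane. C7-N1 is 1.37 Å in the form it leaves, 1.43 Å at the saddle and 1.36 Å in the form it reaches. The guess for the axis at the saddle point, 1.44 Å, was 0.01 Å too long. C7-O6 is 1.22 Å in the form it leaves, 1.21 Å at the saddle point and 1.22 Å in the form it reaches. The sum of the three bond angles at N1 goes from 358° in the form it leaves to about 345° in the transition state and to 359° in the form it reaches. Just one of the two ways over the top was followed.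

We finish with the ring. A turn about C7-C5 comes with the motion. At the saddle point the departure from flat about C7-C5 comes to about 0°; it is about 55° in the form it leaves and about 50° in the form it reaches. C7-C5 moves from 1.50 Å in the form it leaves to 1.49 Å in the transition state and to 1.50 Å in the form it reaches.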